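As drawn, the reactant `[H]/N=[CH:3]\[C:7](N)=[C:5](\C)[CH:8]=O` is a chain of four reacting carbons with a heteroatom group at nearly every position. C3 is the carbon of an imine that carries one hydrogen on nitrogen. It is bonded to C7, which bears an amino group and is joined by a double bond to C5. C5 carries a methyl group and the aldehyde carbon C8. The products are `C[C:5]#[C:7]N`, in which C5 and C7 are linked by a triple bond, and `[H]/N=[CH:3]\[CH:8]=O`, in which the imine carbon is attached directly to the aldehyde carbon. Three changes can be read from the drawings: C8-C3 forms, C7-C3 breaks and C5-C8 breaks. The reacting atoms C3, C7, C5 and C8 close a ring of four atoms at the transition state.

From the structures alone, the forecaster reasoned that a carbon sliding across a two-atom span through a kinked four-membered loop should be costly. It reasoned further that two trigonal carbons would have to straighten into a linear rod, and that the resulting alkyne would gain no strong stabilisation. On the sequence, the forecaster argued that the amino group would push electron density into the double bond and make C7 a poor partner for C3. The forecaster thought that C8 would accept C3 only once the old bond had been stretched, so that breaking should precede forming. The forecaster assumed that the linear geometry and the loss of the aldehyde carbon from C5 would be completed only behind the migration, so the transition state should be late. It pictured a path in two stages through one saddle point, in which the shift of C3 would be followed by expulsion of the alkyne.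

Two conventions are needed to follow the calculated path. On the energies, energies are given in electronic energy at B3LYP-D3(BJ)/def2-SVP in the gas phase, unless something else is named, and a barrier is counted from the minimum at the reactant end of the path. On the bonding descriptors, the bond orders are of Wiberg's kind, in the IAO basis and the charges are IAO charges.

The place to look at the reactant end is the distance between the imine carbon and the aldehyde carbon, set beside the two bonds that tie these carbons to the double bond. According to the calculation, 1% into the stretch of the path in which the bonds change, the electronic energy at B3LYP-D3(BJ)/def2-SVP in the gas phase stands at 13.1 kcal/mol above the minimum at the reactant end of the path; C8-C3 is 2.96 Å long (bond order 0.00), C7-C3 is 1.50 Å long (1.00), C5-C8 is 1.49 Å long (1.03).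

What to look at next is the same trio of contacts close to the top of the profile, on the product side of the saddle point. According to the calculation, the transition state lies at 69% of the stretch of the path in which the bonds change. Just beyond it, 75% into the stretch of the path in which the bonds change, the electronic energy at B3LYP-D3(BJ)/def2-SVP in the gas phase stands at 90.6 kcal/mol above the minimum at the reactant end of the path; C8-C3 is 1.63 Å long (bond order 0.83), C7-C3 is 2.29 Å long (0.09), C5-C8 is 1.62 Å long (0.73).

How the three changes are distributed along the path is given bond by bond. For the new bond, C8-C3 is half changed at 66% of the stretch of the path in which the bonds change, and for the bond from the amino-bearing carbon, C7-C3 is half changed at 62% of that stretch. For the remaining bond, C5-C8 is half changed at 80% of that stretch. At the saddle point itself, at the transition state, C8-C3 is further along than C5-C8, and at the transition state, C5-C8 is less advanced than C7-C3.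

On the sequence of migration: the blind forecast that C7-C3 would change before C8-C3 along the path stays open: the calculation does not settle it. On the number of stages: the forecast that the path would run in two stages does not hold: along the path the bonds change in one stage. On the position of the saddle point: the forecast that the transition state would be late does not hold: judged by how far the bond changes have come, the transition state is central.

There remains the height of the profile. The calculation gives a 95.4 kcal/mol barrier in electronic energy above the minimum at the reactant end of the path at B3LYP-D3(BJ)/def2-SVP in the gas phase. A single-point evaluation on the same geometries gives a 92.0 kcal/mol barrier in electronic energy above the minimum at the reactant end of the path at ωB97M-V/def2-TZVP//B3LYP-D3(BJ)/def2-SVP in the gas phase. On the barrier height: the blind forecast of 56.0 kcal/mol for the barrier in electronic energy above the minimum at the reactant end of the path at B3LYP-D3(BJ)/def2-SVP in the gas phase came out 39.4 kcal/mol too low.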